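Here is what we have on the board this morning: `CC[S@@:3]([CH2:8][CH3:7])=[N:9]S(=O)(=O)COC>>[CH2:7]=[CH2:8].CC[S:3][NH:9]S(=O)(=O)COC`. The forecaster thought straight away of N9 reaching over to pull H7 off C7 while C8-S3 stretches. As drawn, from left to right, this step is a syn elimination of a sulfilimine over five centres, the nitrogen taking the beta hydrogen, giving an alkene and a sulfenamide.

Let us read the drawing slowly. S3 carries two ethyl groups and is doubly bonded to N9, and N9 carries the sulfonyl group. In the reacting ethyl group, C8 is bonded to S3 and C7 holds H7. On the way to the products, H7-N9 forms, H7-C7 and C8-S3 break, C7-C8 rises to a double bond, and S3-N9 drops to a single bond.

How hard should that be? The forecaster reasoned that the basicity of N9 would control how easily H7 is taken. The sulfonyl group should draw electron density away from N9, and that should make it a poorer proton acceptor and push the barrier upward. The forecaster judged C8-S3 to be a relatively weak single bond. The departing ethyl group should offer no special stabilisation to the new double bond. The forecaster concluded that these effects would fix one figure for the barrier.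

The forecaster assumed a fairly synchronous passage for the geometry. C8-S3 should be stretched well beyond its normal length. H7-C7 should be stretched too, with H7 partway over to N9. The forecaster reasoned that both bond changes would stand at a comparable stage with the new double bond partly formed, and it concluded that the transition state would be central.

Now we turn to the calculation, and here the level is ωB97M-V/def2-TZVP//B3LYP-D3(BJ)/def2-SVP in the gas phase, energies are told in electronic energy and a barrier is measured from the minimum at the reactant end of the path, save where something else is named. How high is the climb? The barrier in electronic energy above the minimum at the reactant end of the path in the gas phase, always with the saddle point and the minima on both sides as optimised at B3LYP-D3(BJ)/def2-SVP, comes to 24.6 kcal/mol at B3LYP-D3(BJ)/def2-SVP, 29.5 kcal/mol at B3LYP-D3(BJ)/def2-TZVP, 31.7 kcal/mol at M06-2X/6-31G(d), 34.7 kcal/mol at ωB97X-D/def2-TZVP and 35.5 kcal/mol at ωB97M-V/def2-TZVP. The blind forecast of 28.0 kcal/mol for the barrier in electronic energy above the minimum at the reactant end of the path at ωB97M-V/def2-TZVP//B3LYP-D3(BJ)/def2-SVP in the gas phase lies 7.5 kcal/mol under the calculated value.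

For the step as a whole, the calculation has a reaction energy that comes to 4.7 kcal/mol between the minima at the two ends of the path, in electronic energy at ωB97M-V/def2-TZVP//B3LYP-D3(BJ)/def2-SVP in the gas phase. We can also surround the molecule with a continuum medium. Going from the gas phase to the SMD (solvation model based on density) continuum model of toluene at B3LYP-D3(BJ)/def2-SVP, in electronic energy, raises the barrier, counted from the reactant at its lowest located minimum, by 1.1 kcal/mol. Going from the gas phase to the SMD (solvation model based on density) continuum model of acetonitrile at B3LYP-D3(BJ)/def2-SVP, in electronic energy, raises the barrier, counted from the reactant at its lowest located minimum, by 3.0 kcal/mol.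

Let us go back to the atoms and follow H7 as it leaves C7. The optimised structures have H7-C7 measuring 1.10 Å at the reactant end of the path and then H7-C7 measuring 1.31 Å at the transition state. The forecast of 1.35 Å for H7-C7 is 0.04 Å longer than the calculated value and counts as a hit.

On the nitrogen side of the same hydrogen, we write down H7-N9 measuring 1.39 Å and then H7-N9 measuring 1.02 Å at the product end of the path.

Next we take the bond to sulfur, with C8-S3 measuring 1.83 Å at the reactant end of the path and then C8-S3 measuring 2.42 Å at the transition state. The forecast of 2.30 Å for C8-S3 is 0.12 Å shorter than the calculated value and counts as a hit.

How far has each bond come? For that we need one more convention: the bond orders are of Wiberg's kind, in the IAO basis and the charges are IAO charges, at B3LYP-D3(BJ)/def2-SVP. The two bonds to H7 stand at an H7-C7 bond order of 0.50 at the transition state and an H7-N9 bond order of 0.39. The two bonds of the carbon frame stand at a C8-S3 bond order of 0.42 and a C7-C8 bond order of 1.39.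

We can put these on a common scale. H7-C7 has covered 48% of the way to its product bond order, and H7-N9 has covered 44% of the way to its product bond order. At the transition state, H7-C7 and H7-N9 are about equally far along, and along the path H7-C7 and H7-N9 change together. On the sulfur side, C8-S3 has covered 54% of the way to its product bond order at the transition state.

What does the whole path look like? The path has a single stage, and the calculation assigns it a synchronicity of 0.94 at the transition state. The three forming and breaking bonds have made 49% of their change in bond order on average at the transition state. The blind forecast that the transition state would be central holds: the saddle point is central.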